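Which bonds have to be made and broken in `COC(=O)c1ccc([CH2:5][C:6][O:9]C)cc1>>COC(=O)c1ccc(/[CH:5]=[CH:6]/[O:9]C)cc1`? H5-C6 has to form and H5-C5 has to break.

As drawn, from left to right, this step is a 1,2-shift of hydrogen in a singlet carbene.

What is the reactant as a whole? Its core is a benzene ring of six carbons with two substituents at opposite ring positions. One substituent is the methyl ester group, joined to the ring through its carbonyl carbon. The other is a chain of two carbons, C5 and C6, with C5 attached to the ring and C6 at the end of the chain.

What sits at C6? This carbon is bonded to two atoms, C5 and O9, and it bears no hydrogen. O9 carries a methyl group, so C6 bears a methoxy group. No atom in the drawing carries a formal charge, on either side of the reaction.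

What sits at C5? It is a methylene carbon, bonded to the ring and to C6, and it bears two hydrogens. One of them is H5, the atom that changes its partner. The other hydrogen stays on C5 throughout, and so does the ring.

Which parts are untouched as drawn? The benzene ring, the ester group and the methyl group on O9 appear unchanged on the right-hand side.

What is new in the product? C5-C6 rises to a double bond. C5 now bears the ring and one hydrogen, and C6 now bears the former H5 and the methoxy group.

Counted from the reactant at its lowest located minimum; in this class one molecule passes through the saddle point; all at B3LYP-D3(BJ)/def2-SVP in the gas phase, the geometries and harmonic frequencies too.

The energy that vibrations keep at absolute zero, the zero-point energy, differs between starting point and saddle point: that difference is added.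

This reaction's barrier: 18.4 kcal/mol in electronic energy, 16.6 kcal/mol with zero-point energy; the correction is -1.8 kcal/mol.

117 reactions counted for the class: a median correction of -2.0 kcal/mol, four in five between -2.6 kcal/mol and -1.6 kcal/mol.

For a further reaction of the class: its electronic barrier less 2.0 kcal/mol, margin 0.6 kcal/mol: enough in at least four of five counted reactions.

What the median correction gives here, 16.4 kcal/mol, misses the computed 16.6 kcal/mol by 0.2 kcal/mol: inside the margin.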